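Question: which number is "the barrier" of the step `C(CNc1c2c(nc[nH]2)n[c:6](n1)[Cl:1])N1C(=O)c2c(C1=O)cccc2.C[NH:3]C>>c1ccc2c(c1)C(N(CCNc1c3[nH]cnc3n[c:6](n1)[NH+:3](C)C)C2=O)=O.[Cl-:1]`?

In the substrate, C6 carries Cl1 and stands between two ring nitrogens of a six-membered ring. That ring is fused to a five-membered ring with two nitrogens. Next to one of the nitrogens flanking C6 stands a ring carbon with an amino chain of two methylene groups, and this chain ends at an imide nitrogen. The dimethylamine brings N3, which bears two methyl groups and one hydrogen. Between the two sides C6-N3 forms and C6-Cl1 breaks. In the products N3 keeps its hydrogen and carries a positive formal charge, and Cl1 stands apart as chloride. The step is an attack of a neutral amine on a heteroaryl carbon that carries chlorine.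

Two questions are open. What does the kind of energy do to the number, and from where is it counted?

The neural network potential OrbMol v2 supplied the geometries and energies. For what comes next, the scale is gas-phase electronic energy, from the separated molecules, unless noted. This step has a 17.4 kcal/mol barrier in electronic energy above the separate molecules. The path was traced from one starting conformer.

Now the kind of energy. The treatment of low modes after Grimme gives each vibration an entropy between that of a harmonic oscillator and that of a free rotor, closer to the rotor the softer the vibration, while zero-point energy and enthalpy stay harmonic. The barrier measured from the separate molecules grows by 14.7 kcal/mol once free energy (1 atm, 298 K, low modes after Grimme) takes the place of electronic energy. The same saddle point then carries a 32.1 kcal/mol barrier in free energy above the separated molecules.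

Now the zero of the count: is it the two molecules apart, or the two partners held together? Counting from the complex of both partners instead of the separated molecules adds 5.7 kcal/mol to the electronic barrier. The second count comes to a 23.1 kcal/mol barrier in electronic energy above the complex of the two partners. Its free-energy counterpart is a 26.0 kcal/mol barrier in free energy above the complex of both partners.

Where does the step lead? It has a reaction energy that comes to -2.6 kcal/mol in electronic energy from one end of the path to the other, with the products together as an ion pair (a count that starts at the reactant complex). The potential was trained to match ωB97M-V/def2-TZVPD. A correction fitted to DFT on similar steps lowered the energy of the saddle point by three tenths of a kcal/mol.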